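Frontier orbitals are where I start on this step: `O=C1CC[N+:9](=[CH2:8])[N-:5]1.C/[N:3]=[CH:6]/CC(F)F>>C[N:3]1[CH2:8][N:9]2CCC(=O)[N:5]2[C@H:6]1CC(F)F`. Partner A is `[CH2:8]=[N+:9]1CCC(=O)[N-:5]1`, which bears N5, C8 and N9, and partner B is `C/[N:3]=[CH:6]/CC(F)F`, which bears N3 and C6. The setting, unless another is named: free energy (harmonic, 1 M), ωB97M-V/def2-TZVP//B3LYP-D3(BJ)/def2-SVP, the gas phase, with a barrier measured from the complex of the two partners. Partner A has the HOMO of partner A at -6.2 eV at B3LYP-D3(BJ)/def2-SVP and the LUMO of partner A at -1.7 eV at B3LYP-D3(BJ)/def2-SVP. Partner B has the HOMO of partner B at -7.1 eV at B3LYP-D3(BJ)/def2-SVP and the LUMO of partner B at -0.5 eV at B3LYP-D3(BJ)/def2-SVP. Which pairing of a filled orbital on one partner with an empty orbital on the other is the closer one? The gap from the HOMO of partner A to the LUMO of partner B at B3LYP-D3(BJ)/def2-SVP, 5.7 eV, is larger than the gap from the HOMO of partner B to the LUMO of partner A at B3LYP-D3(BJ)/def2-SVP, 5.4 eV.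

The step drawn here, read from left to right, is a 1,3-dipolar cycloaddition of an azomethine imine to an imine.

Now the drawing. Partner A is a five-membered ring carrying a carbonyl group. N5, formally negative, is bonded to the carbonyl carbon and to N9, and N9 carries the formal positive charge and the methylene end, C8. Partner B has a methyl group on N3 and, on C6, a two-carbon chain ending in two fluorine atoms. Two bonds form, C8-N3 and N5-C6. C8-N9 drops to a single bond, and so does N3-C6. Do the two new bonds come on evenly, or does one run ahead? Where between the two ends of the path does the saddle point lie? And what does the step cost?

The calculation locates an endo transition state with a single imaginary frequency of 435i cm-1, and the optimised structure has lengths of 1.92 Å for C8-N3 and 2.38 Å for N5-C6 at the transition state. The yardstick for those lengths is the finished ring, with a C8-N3 distance of 1.46 Å at the product end of the path and an N5-C6 distance of 1.47 Å. Charges are IAO charges and bond orders are Wiberg bond orders in the IAO basis, at B3LYP-D3(BJ)/def2-SVP. In those terms the new bonds show a bond order of 0.46 for C8-N3 at the transition state and a bond order of 0.22 for N5-C6. The two bonds that start out double show a bond order of 1.36 for C8-N9 and a bond order of 1.60 for N3-C6.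

How far has each new bond travelled? C8-N3 has covered 45% of the way to its product bond order, and N5-C6 has covered 23% of the way to its product bond order. On average the two forming bonds stand at 34% of their change in bond order, and this is an early transition state. Along the path N5-C6 lags behind C8-N3, and the path runs in one stage. Which bond carries the motion over the saddle point? Of the stretching of the two forming bonds in the imaginary mode, C8-N3 makes up 92%.

Which partner hands over charge on the way up? Partner B has given up 0.07 e of charge at the transition state, and partner A has taken up 0.07 e of charge at the transition state. What does it cost to bend each partner into shape? The electronic distortion energy of partner A at B3LYP-D3(BJ)/def2-SVP in the gas phase, 14.1 kcal/mol, is larger than that of partner B, 5.5 kcal/mol. Once bent, the two partners meet with an electronic interaction energy of -20.1 kcal/mol between the two distorted partners at the transition state at B3LYP-D3(BJ)/def2-SVP in the gas phase.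

How high is the climb, then? The calculation gives an 18.7 kcal/mol barrier in free energy (harmonic, 1 M) above the complex of the two partners at ωB97M-V/def2-TZVP//B3LYP-D3(BJ)/def2-SVP in the gas phase. And where does the step end? It closes with a -17.2 kcal/mol reaction energy in free energy (harmonic, 1 M) between the minima at the two ends of the path at ωB97M-V/def2-TZVP//B3LYP-D3(BJ)/def2-SVP in the gas phase.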